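Notes to self on the furan pair. Both members use the same partner, `[CH2:9]=[C:1](Br)C=O`, and the furans differ at one spot: `Br[c:6]1[cH:8][cH:7][cH:4]o1` has a bromine on C6, and `CC[c:6]1[cH:8][cH:7][cH:4]o1` has an ethyl group there. C6 is a reacting atom, and the varied group sits directly on it. Two bonds form. C6-C9 joins that carbon to the methylene end of the partner. C4-C1 joins the unsubstituted carbon beside the ring oxygen to the carbon bearing the bromine and the formyl group. C9-C1 drops to a single bond, and C8-C7 rises to a double bond in the product.

From the structures one would expect the furan to act as the diene and the partner to be strongly electron-poor. The barrier should then fall as the diene becomes more electron-rich. The forecaster reasoned that an ethyl group would raise the electron density of the ring. It argued that a bromine on a ring carbon would pull electrons away and give the poorer diene. The forecaster expected the ethyl member to have the lower barrier and guessed a size for the gap between the two.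

Time for energies. The level is ωB97M-V/def2-TZVP//B3LYP-D3(BJ)/def2-SVP in the gas phase and the energies are given in electronic energy, unless something else is named; a barrier is counted from the separated molecules. The blind forecast that the ethyl member would have the lower barrier holds: the barrier in electronic energy above the separated molecules at ωB97M-V/def2-TZVP//B3LYP-D3(BJ)/def2-SVP in the gas phase for the bromo member, 17.2 kcal/mol, is higher than that for the ethyl member, 15.8 kcal/mol. As for the size of the gap, the blind forecast of 2.0 kcal/mol for the gap by which the ethyl member would lie below the other, both barriers taken in electronic energy above the separated molecules at ωB97M-V/def2-TZVP//B3LYP-D3(BJ)/def2-SVP in the gas phase, came out 0.6 kcal/mol too large, which counts as a hit. Stated from one member to the other, the barrier in electronic energy above the separated molecules at ωB97M-V/def2-TZVP//B3LYP-D3(BJ)/def2-SVP in the gas phase of the bromo member lies 1.4 kcal/mol above that of the ethyl member.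

Now the transition states, one bond at a time. The charges are IAO charges and the bond orders are of Wiberg's kind, in the IAO basis, at B3LYP-D3(BJ)/def2-SVP. The bond to ask about straight away is C6-C9, on the carbon that carries the varied group. Starting with bromine, C6-C9 at the transition state of the bromo member, 1.88 Å, is shorter than C4-C1, 2.60 Å, and C6-C9 is further along than C4-C1 at the transition state of the bromo member. Turning to ethyl, C6-C9 at the transition state of the ethyl member, 1.85 Å, is shorter than C4-C1, 2.61 Å, and C6-C9 is further along than C4-C1 at the transition state of the ethyl member. What about C4-C1 and the other reacting atoms? Across these, the two members are about the same in the C4-C1 distance, the charge on C4, the charge on C9 and the charge on C1, all at the transition state. At C6 itself, the charge on C6 at the transition state of the ethyl member, 0.21 e, is more positive than that at the transition state of the bromo member, 0.13 e. For the place of the saddle point on the path, the transition state is central in both members.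

Where does the step end? Here, the reaction energy in electronic energy between the separate, relaxed molecules of the two sides at ωB97M-V/def2-TZVP//B3LYP-D3(BJ)/def2-SVP in the gas phase for the bromo member, -16.0 kcal/mol, is lower than that for the ethyl member, -14.5 kcal/mol. One last pair of barriers to keep beside the main ones: the barrier in electronic energy above the separated molecules at B3LYP-D3(BJ)/def2-SVP in the gas phase for the ethyl member, 10.6 kcal/mol, is lower than that for the bromo member, 11.8 kcal/mol.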